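Let us start with what we can read off the board: `Br[c:8]1o[cH:3][cH:7][cH:4]1.c1cc(C[CH:9]=[O:5])co1>>Br[C@:8]12O[C@H:3]([CH:7]=[CH:4]1)[O:5][C@@H:9]2Cc1ccoc1`. In the first molecule the bromine sits on C8, next to the ring oxygen, and C3 on the far side of that oxygen carries a hydrogen. In the second, the aldehyde carbon C9, double-bonded to O5, carries a methylene group that links it to a second furan ring.

The step drawn here, read from left to right, is a hetero-Diels-Alder reaction of a diene with a heterodienophile.

On the board, C8-C9 forms and C3-O5 forms. C9-O5 drops to a single bond, C4-C7 rises to a double bond, C8-C4 drops to a single bond and C7-C3 drops to a single bond. At the endo transition state the reacting atoms form a ring of six atoms.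

What would we say before any calculation? The forecaster reasoned that the bromofuran would be a poor diene because it would give up the stabilisation of its ring. The aldehyde should be a poor partner too, with a strong pi bond and orbital energies that would suit the furan poorly. The forecaster judged that both features should push the barrier up. For the balance of the reaction, the forecaster reasoned that the new carbon-oxygen bond should be offset by the lost carbonyl pi bond and by the costs of the bridged ring system. The forecaster expected the cycloadduct to end up just below the separated reactants.

Now we need a frame for the numbers. The setting, unless another is named: electronic energy, ωB97M-V/def2-TZVP//B3LYP-D3(BJ)/def2-SVP, the gas phase, with a barrier measured from the separated molecules.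

The calculation finds a 22.2 kcal/mol barrier in electronic energy above the separated molecules at ωB97M-V/def2-TZVP//B3LYP-D3(BJ)/def2-SVP in the gas phase. As to the height of this saddle point, the blind forecast of 32.0 kcal/mol for the barrier in electronic energy above the separated molecules at ωB97M-V/def2-TZVP//B3LYP-D3(BJ)/def2-SVP in the gas phase was 9.8 kcal/mol too high.

Let us walk through the kinds of energy. Zero-point energy brings us to a 24.0 kcal/mol barrier in electronic energy with zero-point energy above the separated molecules at ωB97M-V/def2-TZVP//B3LYP-D3(BJ)/def2-SVP in the gas phase. Enthalpy goes on the board as a 23.1 kcal/mol barrier in enthalpy above the separated molecules at ωB97M-V/def2-TZVP//B3LYP-D3(BJ)/def2-SVP in the gas phase.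

The next quantity is the one that enters a rate constant: it weighs heat against entropy at a given temperature.

The harmonic treatment gives a 38.1 kcal/mol barrier in free energy (harmonic, 1 atm) above the separated molecules at ωB97M-V/def2-TZVP//B3LYP-D3(BJ)/def2-SVP in the gas phase. Treating the low modes after Grimme, we write down a 38.6 kcal/mol barrier in free energy (low modes after Grimme, 1 atm) above the separated molecules at ωB97M-V/def2-TZVP//B3LYP-D3(BJ)/def2-SVP in the gas phase. Changing the standard state, we have a 36.2 kcal/mol barrier in free energy (harmonic, 1 M) above the separated molecules at ωB97M-V/def2-TZVP//B3LYP-D3(BJ)/def2-SVP in the gas phase and a 36.7 kcal/mol barrier in free energy (low modes after Grimme, 1 M) above the separated molecules at ωB97M-V/def2-TZVP//B3LYP-D3(BJ)/def2-SVP in the gas phase.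

Next we keep the geometries and change the method. On the geometries optimised at B3LYP-D3(BJ)/def2-SVP, the saddle point's and those of the minima on both sides, the barrier in electronic energy above the separated molecules in the gas phase comes to 20.2 kcal/mol at B3LYP-D3(BJ)/def2-SVP, 28.7 kcal/mol at B3LYP/6-31G(d), 17.0 kcal/mol at PBE0-D3(BJ)/def2-SVP, 19.7 kcal/mol at PBE0-D3(BJ)/def2-TZVP and 22.2 kcal/mol at ωB97M-V/def2-TZVP.

The continuum media come last: going from the gas phase to the SMD (solvation model based on density) continuum model of acetonitrile at B3LYP-D3(BJ)/def2-SVP, in electronic energy, raises the barrier, counted from the separated molecules, by 1.3 kcal/mol, and going from the gas phase to the SMD (solvation model based on density) continuum model of toluene at B3LYP-D3(BJ)/def2-SVP, in electronic energy, moves the barrier, counted from the separated molecules, by 1.0 kcal/mol: the two values count as about the same.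

Where does the step lead? The path has a reaction energy that comes to 5.0 kcal/mol in electronic energy between the minima at the two ends of the path at ωB97M-V/def2-TZVP//B3LYP-D3(BJ)/def2-SVP in the gas phase. The two sides show a reaction energy that comes to -1.7 kcal/mol in electronic energy between the separate, relaxed molecules of the two sides at ωB97M-V/def2-TZVP//B3LYP-D3(BJ)/def2-SVP in the gas phase. The blind forecast of -2.0 kcal/mol for the reaction energy in electronic energy between the separate, relaxed molecules of the two sides at ωB97M-V/def2-TZVP//B3LYP-D3(BJ)/def2-SVP in the gas phase was 0.3 kcal/mol too low, which counts as a hit.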